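`[O:2]=[CH:8][NH:4][CH3:5]`

Let us put the five reactants side by side on the board and read them as drawn. Each one is a formamide whose nitrogen N4 bears one hydrogen and one carbon, C5. The formyl carbon C8 sits between N4 and the carbonyl oxygen O2. The simplest case is `[O:2]=[CH:8][NH:4][CH3:5]>>[H]/[N:4]=[CH:8]/[O:2][CH3:5]`. In the reactant C5 is bonded to N4; in the product it is bonded to O2. C5-N4 breaks and C5-O2 forms. As drawn, N4-C8 rises to a double bond and C8-O2 drops to a single bond, and the hydrogen on N4 stays on N4. The reacting atoms C5, N4, C8 and O2 form a ring of four atoms at the transition state, and that holds for each of the five.

What differs is the group on C5, directly on the carbon that changes its partner. In the hydrogen member, `[CH3:5][NH:4][CH:8]=[O:2]`, C5 is a methyl carbon. In the ethyl member, `CC[CH2:5][NH:4][CH:8]=[O:2]`, and the methyl member, `C[CH2:5][NH:4][CH:8]=[O:2]`, C5 is a methylene that bears a plain alkyl group. In the methoxymethyl member, `COC[CH2:5][NH:4][CH:8]=[O:2]`, the carbon next to C5 bears an ether oxygen. In the propargyl member, `C#CC[CH2:5][NH:4][CH:8]=[O:2]`, the carbon next to C5 bears a terminal alkyne. We have three groups as drawn: hydrogen only, plain alkyl, and a chain with a heteroatom or a triple bond one carbon removed from C5.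

Before any number, what would one expect from the structures alone? The forecaster pictured C5 held between two electronegative atoms at the transition state, and it reasoned that C5 would carry positive charge while the amide part would carry the negative charge. The forecaster reasoned that whatever steadies a positive centre on C5 should bring the barrier down, and that whatever pulls electron density away from C5 should push it up. The hydrogen member was expected to have the highest barrier, because the forecaster thought that hydrogens alone would share little of the charge. The forecaster expected the alkyl groups to donate, and it judged that ethyl would do so slightly better than methyl through its longer and more polarisable chain. The forecaster argued that the alkyne carbons and the ether oxygen should both draw density away through the single bonds. Both members were therefore expected above plain alkyl and below the hydrogen member. The forecaster judged the ether oxygen the stronger of the two at that distance and saw little room for it to help by bridging, so methoxymethyl should stand above propargyl.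

Now we need energies, and a convention for them: what follows is electronic energy at ωB97X-D3/def2-TZVP in the gas phase wherever nothing else is named, with each barrier counted from the reactant as the data set optimised it. The energies at ωB97X-D3/def2-TZVP are those of the data set of Grambow, Pattanaik and Green; the set checked for each saddle point that the motion of the imaginary mode fits the bonds that change and reports no path followed down from any of them; bond orders, charges and any energy named at B3LYP-D3(BJ)/def2-SVP are ours, on the data set's geometries. On the ranking of the five, the blind forecast that the barriers would rise in the order the ethyl member, the methyl member, the propargyl member, the methoxymethyl member and the hydrogen member holds as far as the calculation tells them apart: in rising order of the barrier in electronic energy at ωB97X-D3/def2-TZVP in the gas phase (above the reactant as the data set optimised it): the ethyl member, 74.2 kcal/mol, and the methyl member, 74.4 kcal/mol, about the same; the hydrogen member, 77.1 kcal/mol, and the propargyl member, 77.3 kcal/mol, and the methoxymethyl member, 77.5 kcal/mol, about the same. The whole set spans a range of 3.3 kcal/mol between the smallest and the largest value of the barrier in electronic energy at ωB97X-D3/def2-TZVP in the gas phase (above the reactant as the data set optimised it) in the series.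

Which other quantity changes from member to member? We begin with where the saddle point lies between the two sides, and for that a definition comes in: by bond order is meant the Wiberg bond order in the IAO basis, by charge the IAO charge, at B3LYP-D3(BJ)/def2-SVP on the data set's geometries. In the calculation, the transition state is central in all five members. For the two alkyl cases, at the transition state of the ethyl member, C5-O2 is less advanced than C5-N4, and C5-N4 is further along than C5-O2 at the transition state of the methyl member. For the two with the functional chain, at the transition state of the methoxymethyl member, C5-O2 is less advanced than C5-N4, and N4-C5 is further along than O2-C5 at the transition state of the propargyl member.

Next the lengths of the two partial bonds to C5. The forming bond comes out like this, in rising order of the length of the bond named at the transition state: the hydrogen member, C5-O2, 2.04 Å; the methoxymethyl member, C5-O2, 2.10 Å, and the propargyl member, O2-C5, 2.10 Å, and the methyl member, C5-O2, 2.12 Å, and the ethyl member, C5-O2, 2.13 Å, about the same. For the breaking bond the optimised saddle points stand in rising order of the length of the bond named at the transition state: the hydrogen member, C5-N4, 2.13 Å, and the methoxymethyl member, C5-N4, 2.15 Å, and the propargyl member, N4-C5, 2.15 Å, about the same; the methyl member, C5-N4, 2.21 Å, and the ethyl member, C5-N4, 2.23 Å, about the same.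

Then the charges in the four-atom ring. On the migrating carbon we have, in rising order of the charge on C5 at the transition state: the hydrogen member, -0.21 e; the methoxymethyl member, -0.07 e, and the propargyl member, -0.06 e, and the ethyl member, -0.05 e, and the methyl member, -0.05 e, about the same. By this measure, the forecaster's guess that C5 would carry positive charge does not hold for the carbon atom itself. On the nitrogen that C5 leaves, the computed saddle points carry a charge of -0.48 e on N4 at the transition state of the hydrogen member, a charge of -0.52 e on N4 at the transition state of the ethyl member and a charge of -0.51 e on N4 at the transition state of the methyl member. The remaining two have a charge of -0.48 e on N4 at the transition state of the methoxymethyl member and a charge of -0.49 e on N4 at the transition state of the propargyl member. Does the charge on N4 go along with the barrier here?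

Among the five members, in every pair that differs in both, the lower barrier in electronic energy at ωB97X-D3/def2-TZVP in the gas phase goes with the more negative charge on N4 at the transition state; in one further pair the barrier differs though that charge does not.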